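`CC(=O)[CH:4]=[N+:7]=[N-:1].CC/[CH:9]=[CH:8]/C=O`

Five atoms make up the ring in which the bonds change at the saddle point: N1, N7 and C4 of one molecule, C8 and C9 of the other. What has to be known about them? To begin with, where they sit. In `CC(=O)[CH:4]=[N+:7]=[N-:1]` the carbon C4 bears the acetyl group and is joined to N7, which carries the formal positive charge; N1 at the end carries the negative one. In `CC/[CH:9]=[CH:8]/C=O` the carbon C8 bears the aldehyde group and C9 the ethyl group. The product `CC[C@H:9]1[N:1]=[N:7][C@@H:4](C(C)=O)[C@@H:8]1C=O` tells what must happen. C4-C8 forms and N1-C9 forms, two new bonds that join the molecules. C4-N7 drops to a single bond, and C8-C9 drops to a single bond as well. The whole step is `CC(=O)[CH:4]=[N+:7]=[N-:1].CC/[CH:9]=[CH:8]/C=O>>CC[C@H:9]1[N:1]=[N:7][C@@H:4](C(C)=O)[C@@H:8]1C=O`.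

The saddle point and the minima on both sides were optimised at B3LYP-D3(BJ)/def2-SVP in the gas phase, and the other levels were applied to those structures as they stood. A sceptic then has to ask: how high is the barrier, and at what level is that number meant? How far does the number differ once another level is named? Before any energy can be read, its convention has to be fixed: energies are given in electronic energy at B3LYP-D3(BJ)/def2-SVP in the gas phase, unless something else is named, and a barrier is counted from the separated molecules.

What does keeping the functional and changing the basis set do? In the calculation, going from B3LYP-D3(BJ)/def2-SVP to B3LYP-D3(BJ)/def2-TZVP//B3LYP-D3(BJ)/def2-SVP, in electronic energy in the gas phase, raises the barrier, counted from the separated molecules, by 4.2 kcal/mol.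

What of a level with another functional and another basis set? Here going from B3LYP-D3(BJ)/def2-SVP to M06-2X/6-311+G(d,p)//B3LYP-D3(BJ)/def2-SVP, in electronic energy in the gas phase, raises the barrier, counted from the separated molecules, by 3.9 kcal/mol.

One level remains to be asked about. For it, going from B3LYP-D3(BJ)/def2-SVP to ωB97X-D/def2-TZVP//B3LYP-D3(BJ)/def2-SVP, in electronic energy in the gas phase, raises the barrier, counted from the separated molecules, by 7.2 kcal/mol.

The shifts are differences, and a difference needs the values it stands between. Which barrier belongs to which level? Taken in the same order of levels, keeping the structures of the saddle point and of the minima on both sides as B3LYP-D3(BJ)/def2-SVP gave them, the barrier in electronic energy above the separated molecules in the gas phase is 13.4 kcal/mol at B3LYP-D3(BJ)/def2-SVP, 17.6 kcal/mol at B3LYP-D3(BJ)/def2-TZVP, 17.3 kcal/mol at M06-2X/6-311+G(d,p) and 20.6 kcal/mol at ωB97X-D/def2-TZVP.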